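On the left, `CC(=O)c1ccc([C:2](=O)[O:9]/[CH:3]=[N:5]/C)cc1`, a benzene ring has an acetyl group on one carbon and, para to it, the carbonyl carbon C2. The four other ring carbons each carry a hydrogen. On the right stands `CC(=O)c1ccc([C:2](=O)[N:5](C)[CH:3]=[O:9])cc1`. The step drawn here, read from left to right, is a Mumm rearrangement.

In the reactant, C2 has three partners: the ring, its carbonyl oxygen and, through a single bond, O9. O9 is an oxygen between two carbons, C2 and C3. C3 carries one hydrogen and is double-bonded to N5. N5 has two carbon partners, C3 and a methyl carbon, and carries no hydrogen. The reactant has two carbonyl groups, the acetyl one and the one at C2. No atom carries a formal charge on either side.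

In the product, N5 is bonded to three carbons: C2, C3 and the methyl carbon. The molecule is an imide, with two carbonyl groups on one nitrogen, and with the acetyl group it has three carbonyl groups in all. C3 is now a formyl carbon with its one hydrogen, and O9 is its carbonyl oxygen. C2 has N5 where the reactant has O9, and its one oxygen partner is the carbonyl oxygen.

The new bond on the product side is N5-C2. The bond O9-C2 is gone, and O9 becomes a terminal oxygen. C3-O9, single in the reactant, rises to a double bond. C3-N5, double in the reactant, drops to a single bond.

All energies are electronic energies in the gas phase; one set of geometries, optimised at B3LYP-D3(BJ)/def2-SVP, serves both levels; each reaction energy is taken between the reactant and the product, each at its lowest located minimum. This step's reaction energy reads -16.9 kcal/mol at B3LYP/def2-SVP and -19.4 kcal/mol at B3LYP-D3(BJ)/def2-SVP; the shift is -2.5 kcal/mol. Over 155 counted steps of this class, the shift has its median at -2.5 kcal/mol; -3.3 kcal/mol to -1.1 kcal/mol holds eight of ten; among those counted, this step lies inside that span. Given a further step of the class, its reaction energy at B3LYP/def2-SVP less 2.5 kcal/mol stands for the one at B3LYP-D3(BJ)/def2-SVP, usually to within 1.4 kcal/mol (how far that span reaches from its median); it is the shift's spread that the margin measures: how near either level comes to the true value is another matter; 1.4 kcal/mol of margin on a median of 2.5 kcal/mol is more than half: what carries to a further step is the direction of the shift more than its size. Worked on this step, -16.9 kcal/mol less 2.5 kcal/mol makes -19.4 kcal/mol: the value at B3LYP-D3(BJ)/def2-SVP, to the tenth; if the 2.5 kcal/mol is left out, the gap comes to 2.5 kcal/mol.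

How often such an estimate holds was counted on some computed cases of the class; for further cases it may hold less often.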